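`[CH-:5]=[NH2+:6].CC(O)C(N)[CH3:1]`

The bonds to be made and broken lie between the named atoms C1, C5 and H1 of `[CH-:5]=[NH2+:6].CC(O)C(N)[CH3:1]>>CC(O)C(N)[CH2:1][CH2:5][NH2:6]`. The bonds that change in this step: a carbon-carbon bond forms, a carbon-hydrogen bond forms, a carbon-hydrogen bond breaks and a carbon-nitrogen double bond becomes a single bond; the members of its class, steps that start from two molecules, drawn from a public data set and recomputed here, share this pattern. Of a structure only the changing bonds, and which of them have an atom in common, decide on membership; 10 non-hydrogen atoms is the largest member's size.

The smaller partner, `[CH-:5]=[NH2+:6]`, is one carbon doubly bonded to one nitrogen. C5 carries one hydrogen and a formal negative charge; N6 carries two hydrogens and a formal positive charge, and the molecule as a whole is neutral. The other partner, `CC(O)C(N)[CH3:1]`, is a four-carbon chain with a hydroxyl group and an amino group on its two inner carbons. C1 is an end carbon of that chain, a methyl group on the carbon that bears the amino group, and H1 is one of its three hydrogens. In this step C1-H1 breaks, and H1 bonds to C5, where C5-H1 forms. C1-C5 forms in the same step, and C5-N6 drops to a single bond. At the saddle point three of the four named atoms form a ring, C1, C5 and H1, and N6 lies outside it. The product, `CC(O)C(N)[CH2:1][CH2:5][NH2:6]`, is new in its C1-C5 bond, which gives a five-carbon chain ending in an amino group: C1 and C5 are both methylene groups, with the former H1 now on C5, and N6 has two hydrogens and no formal charge.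

The two barriers are taken from the separated molecules; one level serves throughout, B3LYP-D3(BJ)/def2-SVP, for geometries and harmonic frequencies too; free energies are for ideal gases at 1 atm each, 298.15 K; in this class two molecules meet at the saddle point. Zero-point energy, thermal enthalpy and entropy all change on the way up; the first two changes, and minus the temperature times the third, make the electronic barrier a free energy of activation. This step's barrier: 39.9 kcal/mol in electronic energy, 50.3 kcal/mol in free energy; the correction is +10.4 kcal/mol. At the saddle point the two partners travel and tumble as one body; the free motion that is lost shows in the entropy term, +11.4 kcal/mol by itself. In the 38 steps counted for this class the median correction is +9.3 kcal/mol, four in five from +7.8 kcal/mol to +10.6 kcal/mol; this step's correction lies inside that range. To estimate a further step of this class, add 9.3 kcal/mol to its electronic barrier and expect to be within 1.5 kcal/mol, as for at least four in five counted steps. Applied here the rule yields 49.2 kcal/mol, the calculation 50.3 kcal/mol; that leaves 1.1 kcal/mol, which is inside the margin.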